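Start with what this step leaves alone: every bond stays in place, each ring keeps its atoms, and the start and the end are drawn alike. Here is the molecule: `FC(F)(F)c1c[cH:2][c:9]2c(c1)[nH][c:10](=[O:5])[n:11]2-[c:4]1[c:6]([OH:1])ccc(Cl)[cH:7]1`. On the left you see a benzene ring fused to a ring holding two nitrogens and a carbonyl group, and a trifluoromethyl group sits on that benzene ring. On the nitrogen N11 hangs a second benzene ring, which carries a chlorine on the carbon beside C7.

A neural network potential named OrbMol v2 produced energies and geometries.

What moves? Put your finger on N11-C4, the single bond that joins the two ring systems. What happens here is the passage of two joined aromatic rings through one plane.

Which atoms flank that bond? Next to the axis, C6 bears a hydroxy group, C7 bears a hydrogen, C9 belongs to a fused ring and C10 bears a carbonyl oxygen. Now turn the chlorine-bearing ring in your mind and watch the edges meet. In the flat form C9 lines up with C7, and C10 with C6.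

A second flat form, C9 beside C6, was left out.

The drawing leaves you several questions. How far does the ring turn from its resting position? Which contacts tighten as the edges pass? Keep H2, on the carbon beside C9, in view, together with H7, O5 and H1. Does the axis itself give way?

Take the shape first, point by point. The twist about N11-C4 reads 3° in the transition structure, against about 45° in the first minimum and about 45° in the second minimum. At the saddle point the torsion C9-N11-C4-C6 comes to 174°. On the edge where C9 faces C7, the closest contact at the saddle point is H2···H7 at 1.62 Å. At the saddle point, where C10 meets C6, O5···H1 is down to 1.52 Å. What about the axis? N11-C4 is 1.42 Å in the first minimum, 1.46 Å at the transition state and 1.42 Å in the second minimum. The angle N11-C4-C7 goes from 118° through 117° at the saddle point to 118°. And the hydroxy group, does it sit still? C6-O1 turns as well on the way.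

Now for the energies, and first the ground rules.

The measure is gas-phase electronic energy, from the starting form.

Getting from the first minimum to the transition state takes a 13.8 kcal/mol barrier.

One starting conformer stands behind the barrier.

Which end of the step lies lower? End minus start is 0.0 kcal/mol, too little to call one the lower.

The potential imitates ωB97M-V in def2-TZVPD.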